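`C[N+](C)(C)C[C@@H](CC(=O)[O-])[C:7](C)=[O:3].[FeH2:5]<-1<-2(<-[C-]#[O+])<-[NH:8](CC[P]1(c1ccccc1)c1ccccc1)CC[P:2]2(c1ccccc1)c1ccccc1`

Start at the metal. H5a and H5b sit on Fe5 as hydrides, and N8, the nitrogen of the scaffold, carries its own hydrogen, H8. P2 is bonded to Fe5 as well, and an ethylene bridge links it to N8, which gives a ring containing the metal; the other phosphorus arm builds a twin ring on the far side of N8. Here is the step:

`C[N+](C)(C)C[C@@H](CC(=O)[O-])[C:7](C)=[O:3].[FeH2:5]<-1<-2(<-[C-]#[O+])<-[NH:8](CC[P]1(c1ccccc1)c1ccccc1)CC[P:2]2(c1ccccc1)c1ccccc1>>C[N+](C)(C)C[C@@H](CC(=O)[O-])[C@@H:7](C)[O-:3].[FeH+:5]<-1<-2(<-[P](c3ccccc3)(c3ccccc3)CC[NH:8]1CC[P:2]2(c1ccccc1)c1ccccc1)<-[C-]#[O+]`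

At the start Fe5 carries carbon monoxide and an amine pincer with two diphenylphosphino arms. The partner is a ketone: C7 carries O3, a methyl group and a chain, and the stereocentre on that chain bears a carboxylate arm and a trimethylammonium arm. At the start the two molecules form one complex. The coordinates and energies were taken from OrbMol v2, a neural network potential. All three points were computed with paired spins, as a singlet. What happens here is the shift of a hydride from a pincer complex of iron to a carbonyl group, as far as the ion pair. In the drawing C7-H5b forms, and Fe5-H5b breaks. In the final drawing, C7 is bonded to the methyl group, O3, the former H5b and the chain, O3 carries a negative charge, and Fe5 carries a positive one.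

The drawing leaves me with some questions. How far has H5b travelled at the top? What is O3 doing by then, and does H8 take part? Does the pincer keep its grip on Fe5 along the way? Is H5b entirely free of Fe5 at the finish?

Bond lengths at the start and the end are left out, as too few were checked. Now the saddle point. At the top C7-H5b is 1.57 Å, and Fe5-H5b reads 1.67 Å at the top. O3-C7 measures 1.25 Å at the top, and O3···H8 is 1.74 Å at the top. N8-H8 is 1.04 Å at the top. H8 stays on N8, and at the end it holds O3 in an ion pair, and its own move was not followed. On the metal side, at the top Fe5-N8 is 2.06 Å, and Fe5-P2 is 2.20 Å at the top. Fe5-H5a is 1.50 Å at the top. The drawing omits it, but at the end H5b is still held by Fe5 as well.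

OrbMol v2 aims to copy ωB97M-V/def2-TZVPD; a small network trained at this level on like steps corrected the electronic energies. Now for the energies, taken in order along the path. Gas-phase electronic energy is meant, measured from the first minimum. The path opens with a climb of 19.0 kcal/mol to the saddle point. The start is one located arrangement of the partners, in one conformer, which need not be the lowest. Counted from the start, the final form is 17.5 kcal/mol higher. The ion pair then faces a return barrier of 1.5 kcal/mol. One barrier of the step, forward or back, lies near the error of the method. Zero-point energy is not part of the electronic energies, and a hydrogen moves in this step.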